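Look at the reacting atoms in `Cl[Si:6]Cl.Cc1ccc([SiH:3](C)C)cc1>>Cc1ccc([Si:3](C)(C)[SiH:6](Cl)Cl)cc1` and you see two quite different silicon centres. Si6 carries two chlorine atoms and no other group, whereas Si3 carries two methyl groups, H3 and a benzene ring with a methyl group at the position opposite the silicon. Partner A is `Cl[Si:6]Cl`, which bears Si6, and partner B is `Cc1ccc([SiH:3](C)C)cc1`, which bears Si3 and H3. The step drawn here, read from left to right, is an insertion of a silylene into the Si-H bond of a hydrosilane.

Now, what has to change in the bonds? Si3-H3 breaks, Si6-H3 forms and Si6-Si3 forms. You have three bonds to watch, all among two silicon atoms and one hydrogen. How close have the two silicon atoms come at the saddle point? Where does H3 stand between them? Which partner hands over charge? How high is the climb, and where does the step end? Let us take these in turn.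

Begin with the two silicon atoms. The optimised saddle point has Si6-Si3 measuring 2.46 Å at the transition state, against Si6-Si3 measuring 2.34 Å at the product end of the path. Now look at H3 from both sides. The bond that breaks starts with Si3-H3 measuring 1.55 Å at the reactant end of the path. At the saddle point, Si6-H3 at the transition state, 1.65 Å, is shorter than Si3-H3, 1.78 Å.

Lengths are one measure, and bond orders give you another. The charges are IAO charges and the bond orders are of Wiberg's kind, in the IAO basis, at B3LYP-D3(BJ)/def2-SVP. How far have the bonds changed by this point? The three forming and breaking bonds have made 55% of their change in bond order on average at the transition state, and this is a central transition state. You can also ask about the balance among the three bonds: the step has a synchronicity of 0.99 at the transition state. Is there a stop on the way? The path runs in one stage.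

Which way does the charge go? Partner B has given up 0.21 e of charge at the transition state, and partner A has taken up 0.21 e of charge at the transition state.

That leaves the energies, and you need their convention. Unless something else is named, an energy here is an electronic energy with zero-point energy at ωB97M-V/def2-TZVP on geometries from B3LYP-D3(BJ)/def2-SVP in the gas phase and a barrier is counted from the complex of the two partners. How high is the climb? The calculation arrives at a barrier that comes to 18.5 kcal/mol in electronic energy with zero-point energy above the complex of the two partners at ωB97M-V/def2-TZVP//B3LYP-D3(BJ)/def2-SVP in the gas phase. And where does the step end? The path closes with a reaction energy of -26.2 kcal/mol in electronic energy with zero-point energy between the minima at the two ends of the path at ωB97M-V/def2-TZVP//B3LYP-D3(BJ)/def2-SVP in the gas phase.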